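In `C/[CH:2]=[CH:6]/[CH2:7][SiH2:8]c1ccc(Br)cc1>>C[C@@H:2]([CH:6]=[CH2:7])[SiH2:8]c1ccc(Br)cc1`, which bonds are made and broken between the labelled atoms, and what barrier does the step have? Si8-C2 has to be made and Si8-C7 has to be broken. The step drawn here, read from left to right, is a 1,3-silyl shift of an allylsilane. The reactant, `C/[CH:2]=[CH:6]/[CH2:7][SiH2:8]c1ccc(Br)cc1`, is an unbranched chain of four carbons with a silyl group at one end. Its methyl carbon carries no label and stands on C2. C2 and C6 each bear one hydrogen and share the double bond of the chain, and the methyl group and C7 lie trans across that double bond as drawn. C7 is a methylene carbon, bonded to C6 and to Si8. Si8 bears two hydrogens and a benzene ring, and that ring has a bromine para to silicon. The three carbons C2, C6 and C7 make up the allyl unit: C2 and C7 are its two ends, and C6 is its middle. Si8 changes its carbon from one end of this unit to the other. In the same step, C7-C6 rises to a double bond and C6-C2 drops to a single bond. The methyl group, the two hydrogens on Si8, the benzene ring and the bromine take no part in these changes of bonds as drawn. The product, `[CH2:7]=[CH:6][C@H:2](C)[SiH2:8]c1ccc(Br)cc1`, has Si8 on C2 and a new terminal double bond between C6 and C7, with C7 now a methylene end. C2 now bears the methyl group, one hydrogen, Si8 and C6: four different groups, so it is a stereocentre, and the product is drawn as one enantiomer.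

Electronic energies in the gas phase, barriers from the reactant at its lowest located minimum; both levels on geometries from B3LYP-D3(BJ)/def2-SVP. -0.3 kcal/mol: by so much this step's barrier moves from B3LYP/def2-SVP, 49.0 kcal/mol, to B3LYP-D3(BJ)/def2-SVP, 48.7 kcal/mol. The class's own record, 138 steps computed alike: a median move of -1.6 kcal/mol, eight of ten from -2.6 kcal/mol to -0.4 kcal/mol: this step lies over the upper end of that span. What to allow for on a next step of this class computed alike: 1.2 kcal/mol around the barrier at B3LYP/def2-SVP with the class's median added, as in eight of ten or more of these steps. This step's own sum, 47.4 kcal/mol, misses its barrier at B3LYP-D3(BJ)/def2-SVP by 1.3 kcal/mol: more than the allowance; taken as it is, the barrier at B3LYP/def2-SVP misses that at B3LYP-D3(BJ)/def2-SVP by 0.3 kcal/mol; this step is one of the 138 steps counted.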